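`c1csc([C:1]#[N+:7][O-:2])c1.C[C:9](C)=[CH2:6]`

C1 carries a thiophene ring, joined through the ring carbon next to sulfur, and that ring is the one group on the nitrile oxide. C1 is triple-bonded to N7, N7 carries the formal positive charge, and O2 on N7 carries the formal negative charge. The partner is a small alkene: C9 holds two methyl groups, C6 is a bare methylene end, and a double bond joins the two. As drawn, the whole step reads `c1csc([C:1]#[N+:7][O-:2])c1.C[C:9](C)=[CH2:6]>>C[C:9]1(C)[O:2][N:7]=[C:1](c2cccs2)[CH2:6]1`. As drawn, from left to right, this step is a 1,3-dipolar cycloaddition of a nitrile oxide to an alkene.

Two bonds form, C1-C6 and O2-C9. That places the methylene end on the carbon with the thiophene ring, and puts the carbon with the two methyl groups on oxygen. C6-C9 drops to a single bond. C1-N7 is triple on the left of the arrow and double on the right, and the formal charges on N7 and O2 are gone on the right. The product is a five-membered ring of oxygen, nitrogen and three carbons. The thiophene ring and both methyl groups stay outside that ring, unchanged in the drawing.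

What I want from a result like this is plain: how high the climb is, and what the bonds look like on the way. What follows is electronic energy at B3LYP-D3(BJ)/def2-SVP in the gas phase, with each barrier counted from the complex of the two partners, wherever nothing else is named. Charges are IAO charges and bond orders are Wiberg bond orders in the IAO basis.

The atoms to watch are C1 and C6 on one side of the ring-to-be, and O2 and C9 on the other. 24% into the stretch of the path in which the bonds change, the electronic energy at B3LYP-D3(BJ)/def2-SVP in the gas phase stands at 14.8 kcal/mol above the complex of the two partners; C1-C6 is 2.27 Å long (bond order 0.23), O2-C9 is 2.47 Å long (0.14).

Where does the transition state lie? The transition state lies at 28% of the stretch of the path in which the bonds change. How high is it? The climb to it comes out as a barrier of 15.0 kcal/mol at B3LYP-D3(BJ)/def2-SVP in the gas phase, in electronic energy, above the complex of the two partners. Right beside it stands a barrier of 17.4 kcal/mol at ωB97M-V/def2-TZVP//B3LYP-D3(BJ)/def2-SVP in the gas phase, in electronic energy, above the complex of the two partners. How far have the two new bonds come at that transition state? Early or late is judged here by the bond orders: on average the two forming bonds have come 24% of their way at the transition state (early under 40%, late over 60%), which makes it early; the place on the way, in per cent of the stretch, is a second measure. The path runs in one stage.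

Turn back to C1 and C6, and to O2 and C9, the pairs that the drawing joins in the product. 98% into the stretch of the path in which the bonds change, the electronic energy at B3LYP-D3(BJ)/def2-SVP in the gas phase stands at 31.6 kcal/mol below the complex of the two partners; C1-C6 is 1.55 Å long (bond order 0.97), O2-C9 is 1.64 Å long (0.79). The path goes on beyond the point at 98% of that stretch: the energy there is still 7.9 kcal/mol above the minimum at the product end of the path. The calculation gives a reaction energy of -39.5 kcal/mol at B3LYP-D3(BJ)/def2-SVP in the gas phase, in electronic energy, between the minima at the two ends of the path. With the geometries unchanged, a better level, ωB97M-V/def2-TZVP, gives this step a reaction energy of -49.1 kcal/mol.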